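Start with what you can read off the drawing: which groups sit on or next to the reacting atoms. Here is the step, with its atoms labelled: `C1CCC([C:2]([CH:3]=[C:8]=[O:4])=[O:6])C1.FC(F)(F)[CH:9]=[O:1]>>FC(F)(F)[C@H:9]1[O:6][C:2](C2CCCC2)=[CH:3][C:8](=[O:4])[O:1]1`. As drawn, from left to right, this step is a [4+2] cycloaddition of an alpha-oxoketene with a carbonyl compound to a 1,3-dioxin-4-one.

What sits on C2? A cyclopentyl group, a five-membered ring of carbons joined to C2 through one ring carbon. C2 also carries O6 as a double bond, so it is a ketone carbon, and its third neighbour is C3. And on C3? One hydrogen, with C2 on one side and C8 on the other. Now look at C8: it bears neither hydrogen nor a carbon group of its own. It has just two neighbours, C3 and O4, with a double bond to each, and that is the ketene end of `O=C=CC(=O)C1CCCC1`.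

Turn to the partner, `[O:1]=[CH:9]C(F)(F)F`, which is an aldehyde. C9 carries one hydrogen, a trifluoromethyl group and a double bond to O1. So you find three fluorines on the carbon right next to C9.

Which atoms join up? Two bonds form, O6-C9 and C8-O1. So the ketone oxygen of one molecule goes to the aldehyde carbon of the other, and the aldehyde oxygen goes to the ketene carbon. Does any bond break outright? As drawn, none does: every atom stays in the one product molecule, `[O:4]=[C:8]1[CH:3]=[C:2](C2CCCC2)[O:6][C@H:9](C(F)(F)F)[O:1]1`. What changes besides is the placing of the double bonds. C2-C3 rises to a double bond, while O6-C2, C3-C8 and C9-O1 each drop to a single bond.

Walk round the product and count: C9, O6, C2, C3, C8, O1, and back to C9. That is a six-membered ring with two ring oxygens, both bonded to C9. The groups have stayed where they were: C9 keeps its hydrogen and its trifluoromethyl group, C2 its cyclopentyl group, C3 its hydrogen. C8 still bears O4 as a carbonyl oxygen outside the ring.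

Follow the path from its saddle point down to both ends: how far have the two new bonds come at that saddle point, and where does this step stand among its like?

How far a bond has come means the share that it has made of its change in Wiberg bond order between the path's two ends; energies are electronic, at B3LYP-D3(BJ)/def2-SVP, in the gas phase, counted from the complex of the two partners. 6.2 kcal/mol up to the saddle point, -25.3 kcal/mol from end to end of the path. At the saddle point O6-C9 measures 1.98 Å (bond order 0.29) and C8-O1 measures 2.12 Å (bond order 0.18). At the saddle point the two forming bonds have come 24% of their way on the mean; its class, 91 steps computed alike, has a median of 24%, with eight of ten from 21% to 31%: this step lies inside that span. These steps split at their median reaction energy, -23.1 kcal/mol: the more downhill half has its saddle points at a median of 23%, the other half at 27%: in this class the bonds have come less far at the saddle points of the more downhill steps; this step is of the more downhill half. Beside two other classes computed alike, from the most downhill on, each with its median reaction energy and the median of how far the bonds have come at its saddle points: 449 steps of the kind a 1,3-dipolar cycloaddition of a sulfine (a thiocarbonyl oxide) to an alkene: -32.0 kcal/mol, 37%; this step's own class, 91 steps: -23.1 kcal/mol, 24%; 34 steps of the kind a sulfoxide syn elimination: +1.1 kcal/mol, 50%. On a next step of this step's class allow for 7 points to either side of the class's median: eight of ten or more of its steps lie within that; less far the more downhill that next step is. At the more reliable ωB97M-V/def2-TZVP the median reaction energy for the 1,3-dipolar cycloaddition of a sulfine to an alkene would be about -28 kcal/mol in place of -32.0 kcal/mol. At ωB97M-V/def2-TZVP the median reaction energy for the sulfoxide syn elimination would be about +10 kcal/mol in place of +1.1 kcal/mol.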